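`Br[C:9]#[N+:6][O-:7].C=CCN1C(=O)[CH:2]=[CH:1]C1=O`

Bonds to make: C9-C2 forms and O7-C1 forms. Nothing is cut outright in the drawing. C2-C1 drops to a single bond and C9-N6 drops to a double bond, in the same step.

First molecule: `Br[C:9]#[N+:6][O-:7]`. Four heavy atoms and no hydrogen. C9 carries the bromine and is triple-bonded to N6. N6 has a formal plus charge, and O7, bonded to N6, has a formal minus charge.

Second molecule: `C=CCN1C(=O)[CH:2]=[CH:1]C1=O`. This is a maleimide with an allyl group on the ring nitrogen. Its ring has five atoms: that nitrogen, two carbonyl carbons, C1 and C2. C1 and C2 are the two ends of the ring double bond. Each has one hydrogen, and each is bonded to one carbonyl carbon, so both reacting ring carbons have a carbonyl group right next to them. The allyl group is attached through its methylene end.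

At the transition state the reacting atoms form a ring of five atoms: C9, N6, O7, C1 and C2.

Product: `C=CCN1C(=O)[C@H:2]2[C:9](Br)=[N:6][O:7][C@H:1]2C1=O`. Going round the new five-membered ring: C2, C9, N6, O7, C1, and back to C2. The old imide ring and the new ring share C1 and C2, so the product is bicyclic. The bromine stays on C9, which is now a ring carbon. N6 and O7 carry no formal charge as drawn. C1 and C2 each keep their hydrogen and their carbonyl neighbour, and both are drawn as stereocentres. The allyl group stays on the imide nitrogen with its terminal double bond intact.

As drawn, this reaction is a 1,3-dipolar cycloaddition of a nitrile oxide to an alkene; a card of that class is counted over 54 such reactions that we have computed ourselves, each with a path that joins its two ends; all of them pair a nitrile oxide with a doubly activated cyclic alkene. At ωB97M-V/def2-TZVP//B3LYP-D3(BJ)/def2-SVP in the gas phase, all energies are electronic; a barrier counts from the separated molecules. The card's median barrier is 7.4 kcal/mol, and eight of ten of its barriers lie between 5.1 kcal/mol and 12.6 kcal/mol. With each member left out in turn, the median of the others misses its barrier by 2.3 kcal/mol on the mean and comes within two kcal/mol for 56% of them. Made without this reaction, the estimate is 7.5 kcal/mol. Computed for this reaction itself, the barrier is 6.5 kcal/mol. This barrier lies inside the span in which eight of ten of the card's barriers lie. The estimate missed by 1.0 kcal/mol, too high; that is smaller than the card's mean error of 2.3 kcal/mol. At the saddle point, C9-C2: between 2.11 Å and 2.24 Å in eight of ten of the card's reactions, 2.16 Å by the card's estimate, 2.23 Å in the calculation; O7-C1: between 2.20 Å and 2.38 Å in eight of ten of the card's reactions, 2.29 Å by the card's estimate, 2.35 Å in the calculation. The saddle point is early, judged by how far the bond changes have come.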